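`C/[N:4]=[N+:1](/C)[O-:8].C[CH:2]=[CH2:9]`

What can be read off the drawings before any number is trusted? The molecule `C/[N:4]=[N+:1](/C)[O-:8]` carries a methyl group on N1 and another on N4, and O8 carries no group. It meets an alkene in which C9 is a methylene end in both reactions. C2 bears a methyl group in `[CH2:9]=[CH:2]C` and a methoxycarbonyl group in `[CH2:9]=[CH:2]C(=O)OC`, and that is the one change. N4-C9 and O8-C2 form, and a five-membered ring closes, as drawn in `C[C@@H]1CN(C)N(C)O1`. The varied group sits directly on an atom that gains a bond.

What should such a change do? The forecaster reasoned that a methoxycarbonyl group conjugated with the double bond would lower the alkene's empty orbital. It expected the double bond to be polarized in a way that would suit the approach of N4 to C9. The forecaster judged that a methyl group would do the opposite and would offer no conjugation. The forecaster expected the methoxycarbonyl member to have the lower barrier, and it guessed a figure for the gap.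

The level is ωB97M-V/def2-TZVP//B3LYP-D3(BJ)/def2-SVP in the gas phase and the energies are given in electronic energy, unless something else is named; a barrier is counted from the separated molecules. Each member's transition state is the endo one; the exo paths are not compared here. On the direction of the change, the blind forecast that the methoxycarbonyl member would have the lower barrier holds: the barrier in electronic energy above the separated molecules at ωB97M-V/def2-TZVP//B3LYP-D3(BJ)/def2-SVP in the gas phase for the methoxycarbonyl member, 24.7 kcal/mol, is lower than that for the methyl member, 29.0 kcal/mol. The blind forecast of 4.0 kcal/mol for the gap by which the methoxycarbonyl member would lie below the other, both barriers taken in electronic energy above the separated molecules at ωB97M-V/def2-TZVP//B3LYP-D3(BJ)/def2-SVP in the gas phase, came out 0.3 kcal/mol too small, which counts as a hit.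

What separates the two members in plain terms? The barrier in electronic energy above the separated molecules at ωB97M-V/def2-TZVP//B3LYP-D3(BJ)/def2-SVP in the gas phase of the methyl member lies 4.3 kcal/mol above that of the methoxycarbonyl member. A second set of barriers can stand beside these. The barrier in electronic energy above the separated molecules at B3LYP-D3(BJ)/def2-SVP in the gas phase for the methoxycarbonyl member, 18.5 kcal/mol, is lower than that for the methyl member, 23.6 kcal/mol.

Is the barrier all that the change touches? The transition states have to be looked at. Before bonds and charges can be compared, the charges are IAO charges and the bond orders are of Wiberg's kind, in the IAO basis, at B3LYP-D3(BJ)/def2-SVP. Where on the path do the two transition states stand? The transition state is central in both members, and the two members are about the same in the mean share of their change in bond order that the two forming bonds have made and the charge on N4, all at the transition state.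

What differs, then? The group stands on C2. The bond to ask about next is O8-C2, beside N4-C9. N4-C9 and O8-C2 are about equally far along at the transition state of the methyl member, while N4-C9 is further along than O8-C2 at the transition state of the methoxycarbonyl member. How evenly do the bonds change? The synchronicity at the transition state of the methyl member, 0.97, is larger than that at the transition state of the methoxycarbonyl member, 0.79. Where does the step end? The reaction energy in electronic energy between the separate, relaxed molecules of the two sides at ωB97M-V/def2-TZVP//B3LYP-D3(BJ)/def2-SVP in the gas phase for the methyl member, -17.6 kcal/mol, is lower than that for the methoxycarbonyl member, -15.0 kcal/mol.

Back at the transition state, what charge does C2 carry, the atom with the group on it? The charge on C2 at the transition state of the methoxycarbonyl member, -0.16 e, is more negative than that at the transition state of the methyl member, -0.05 e. Across the new bond, the charge on O8 at the transition state of the methoxycarbonyl member, -0.37 e, is more positive than that at the transition state of the methyl member, -0.41 e. And at the methylene end? The charge on C9 at the transition state of the methoxycarbonyl member, -0.23 e, is more positive than that at the transition state of the methyl member, -0.29 e.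

Does the charge on C9 at the transition state go along with the barrier?

In this pair the lower barrier in electronic energy above the separated molecules at ωB97M-V/def2-TZVP//B3LYP-D3(BJ)/def2-SVP in the gas phase goes with the less negative charge on C9 at the transition state.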